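The forecaster could see the two structures, the bonds that change, the level and the medium, and what was asked. It could see no energy, no length, no bond order and no charge from the calculation. The step as drawn is `C1CC1[NH2+:9][BH3-:4].Fc1cccc([CH:7]=[O:8])c1>>C1CC1[NH:9][BH2:4].Fc1cccc([CH2:7][OH:8])c1`. The step drawn here, read from left to right, is a transfer of two hydrogens from an amine borane to a carbonyl group. Partner A is `[BH3-:4][NH2+:9]C1CC1`, which bears H9, H4, B4 and N9, and partner B is `[O:8]=[CH:7]c1cccc(F)c1`, which bears C7 and O8.

The drawing itself offers a good deal. In partner A, N9 is bonded to B4 and to a cyclopropyl ring; boron carries a formal negative charge and nitrogen a formal positive charge. In partner B, C7 is doubly bonded to O8 and attached to a benzene ring, and a fluorine stands meta to that aldehyde group. Two bonds form, H9-O8 and H4-C7, and two bonds break, H9-N9 and B4-H4. H4 thus passes from boron to carbon, and H9 passes from nitrogen to oxygen.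

The forecaster reasoned that the formal negative charge on boron should make H4 hydridic. It reasoned that the formal positive charge on nitrogen should make H9 acidic. The forecaster argued that the meta fluorine should make C7 a better hydride acceptor and should lower the barrier somewhat. The forecaster judged the height of the barrier from the ease with which amine boranes should reduce electron-poor aldehydes. The forecaster pictured the hydride motion as leading at the saddle point. B4-H4 was thought to be clearly stretched there, and the forecaster assumed that H9 would have moved only partway. H9-O8 should therefore have stayed long. The forecaster reasoned that a strongly exothermic step should shift the transition state toward the reactant side. It reasoned that the advanced hydride motion should offset this shift, and it concluded that the transition state would be central. The forecaster guessed a figure for the barrier and a figure for each of the lengths of B4-H4 and H9-O8.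

The first question for the calculation is how high the saddle point lies. The level is ωB97M-V/def2-TZVP//B3LYP-D3(BJ)/def2-SVP in the gas phase, the energies are given in electronic energy and a barrier is counted from the complex of the two partners, unless something else is named. The computed climb is a barrier that comes to 15.6 kcal/mol in electronic energy above the complex of the two partners at ωB97M-V/def2-TZVP//B3LYP-D3(BJ)/def2-SVP in the gas phase. The blind forecast of 19.0 kcal/mol for the barrier in electronic energy above the complex of the two partners at ωB97M-V/def2-TZVP//B3LYP-D3(BJ)/def2-SVP in the gas phase lies 3.4 kcal/mol over the calculated value.

The next question concerns the atoms in motion. Along the path the bonds change in one stage. By bond order is meant the Wiberg bond order in the IAO basis, by charge the IAO charge, at B3LYP-D3(BJ)/def2-SVP. At boron the path leads from a B4-H4 distance of 1.23 Å at the reactant end of the path to a B4-H4 distance of 1.38 Å at the transition state. The forecast of 1.38 Å for B4-H4 is exactly the calculated value and counts as a hit. The same hydrogen, seen from carbon, has an H4-C7 distance of 1.39 Å, beside an H4-C7 distance of 1.11 Å at the product end of the path. At nitrogen the optimised structures have an H9-N9 distance of 1.03 Å at the reactant end of the path and an H9-N9 distance of 1.14 Å at the transition state. At oxygen the path ends with an H9-O8 distance of 0.97 Å at the product end of the path, and the saddle point has an H9-O8 distance of 1.37 Å at the transition state. The forecast of 1.62 Å for H9-O8 is 0.25 Å longer than the calculated value.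

What does it cost to bring the two partners into this geometry? In the calculation, the electronic distortion energy of partner B at B3LYP-D3(BJ)/def2-SVP in the gas phase, 15.0 kcal/mol, is smaller than that of partner A, 21.1 kcal/mol. Against that cost stands an electronic interaction energy of -36.4 kcal/mol between the two distorted partners at the transition state at B3LYP-D3(BJ)/def2-SVP in the gas phase. As for the frontier orbitals, the gap from the HOMO of partner A to the LUMO of partner B at B3LYP-D3(BJ)/def2-SVP, 5.1 eV, is smaller than the gap from the HOMO of partner B to the LUMO of partner A at B3LYP-D3(BJ)/def2-SVP, 8.0 eV.

Charge moves between the partners on the way up: partner A has given up 0.29 e of charge at the transition state, and partner B has taken up 0.29 e of charge at the transition state. O8 carries -0.41 e on O8 at the reactant end of the path and -0.55 e on O8 at the transition state. B4 carries -0.36 e on B4 at the reactant end of the path and -0.16 e on B4 at the transition state.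

The last question is where on the path the saddle point stands, and the bond orders speak to it. Of the bonds being made, the bond order of H4-C7 at the transition state, 0.43, is larger than that of H9-O8, 0.29. Of the bonds being broken, the bond order of H9-N9 at the transition state, 0.60, is larger than that of B4-H4, 0.50. The carbon-oxygen and boron-nitrogen links appear with a bond order of 1.36 for C7-O8 at the transition state and a bond order of 0.91 for B4-N9. Around H4, B4-H4 stands at 49% of its change in bond order, and H4-C7 stands at 46% of its change in bond order. Around H9, H9-O8 stands at 28% of its change in bond order, and H9-N9 stands at 28% of its change in bond order. Along the path H9-O8 and H9-N9 change together. The four forming and breaking bonds have made 38% of their change in bond order on average at the transition state. The blind forecast that the transition state would be central does not hold: the transition state is early.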